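In `Clc1cccc([C:9]2=[CH:3][C@@H:2]3O[C@H:1]2[CH:6]=[CH:5]3)c1>>Clc1cccc([C:9]#[CH:3])c1.o1[cH:2][cH:5][cH:6][cH:1]1` the bonds to be broken are C2-C3 and C1-C9, and no new bond is made. The four further changes are changes of bond order between atoms that remain joined. The reactant is a bicycle: C1 and C2 are its two bridgehead carbons, each bearing one hydrogen, and they are linked three ways, through the oxygen, through C6 and C5, and through C9 and C3. The carbons alone make up a six-membered ring, and the oxygen bridging it closes two five-membered rings. One double bond joins C5 and C6. The other joins C9 and C3: C3 bears one hydrogen, and C9 bears the chlorophenyl ring, with the chlorine meta to the point of attachment.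

When C2-C3 and C1-C9 break, C3 and C9 depart as a pair, still bonded to each other, and the chlorophenyl ring stays on C9. The remainder is the five-membered ring of the oxygen, C2, C5, C6 and C1, which keeps both carbon-oxygen bonds and is the furan on the product side. The valences can be checked atom by atom. At C2, C2-C3 breaks and C2-C5 rises to a double bond. At C1, C1-C9 breaks and C6-C1 rises to a double bond. Between the two, C5-C6 drops to a single bond, and each of these carbons keeps its hydrogen. At C3 and C9 the same two bonds break, and C9-C3 rises to a triple bond. Every species as drawn is neutral, and the chlorophenyl ring takes no part in the changes. Read backwards, the step is the addition of furan across the alkyne. How high is the barrier to this fragmentation?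

Energies are electronic, at B3LYP-D3(BJ)/def2-SVP; the barrier is counted from the minimum at the reactant end of the path; each number in a solvent rests on single points at the gas-phase geometries and is set against the gas phase; 0.5 kcal/mol or less counts as about the same. For the fragmentation of the bicycle the calculation gives a barrier of 35.2 kcal/mol in the gas phase. For acetonitrile, the conductor-like model raises the barrier by 0.9 kcal/mol; SMD raises it by 1.3 kcal/mol. For toluene, the conductor-like model raises the barrier by 0.5 kcal/mol; SMD raises it by 0.9 kcal/mol: the first counts as about the same as in the gas phase. Acetonitrile and toluene leave the barrier about where the other does, 0.4 kcal/mol apart, both in the conductor-like model. Charges are IAO charges. The labelled atoms are the carbons C1, C2, C3, C5, C6 and C9 as drawn in the reactant, where C2-C3 and C1-C9 break, C2-C5 and C6-C1 rise to double bonds, C9-C3 rises to a triple bond and C5-C6 drops to a single bond. At the transition state the labelled atoms bear about as much charge, signs aside, as at the reactant end of the path. Of every 100 steps computed alike whose labelled atoms bear about as much charge, signs aside, at the transition state, acetonitrile in the conductor-like model lowers the barrier in 47, leaves it about the same in 35 and raises it in 18: this step is one of the 18 with the higher barrier; in SMD acetonitrile raises this step's barrier.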